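`O=[c:6]1[o:3][c:5](-c2ccc(-c3ccccc3Cl)cc2)[n:1][s:7]1`

Let us look at what we have on the board. C6 carries the carbonyl oxygen and is bonded to O3 and S7. C5 is bonded to O3 and N1 and holds the aryl group, a benzene ring that bears a chlorophenyl ring at its para position. N1 and S7 are bonded to each other, which closes the five-membered ring. We write the step out in full: `O=[c:6]1[o:3][c:5](-c2ccc(-c3ccccc3Cl)cc2)[n:1][s:7]1>>O=[C:6]=[O:3].Clc1ccccc1-c1ccc([C:5]#[N+:1][S-:7])cc1`. As drawn, from left to right, this step is a loss of carbon dioxide from a 1,3,4-oxathiazol-2-one to a nitrile sulfide. On the right of the arrow, C6 and O3 belong to carbon dioxide, while C5, N1 and S7 form a chain on the aryl group. Two ring bonds break, C5-O3 and S7-C6.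

The forecaster reasoned that S7-C6 would be the weak, polarizable bond and would lengthen first. The forecaster argued that C5-O3 would be the stronger bond and would lag behind. It expected a single stage with no intermediate on the way. The forecaster reasoned that carbon dioxide would offset much of the cost of a high-energy nitrile sulfide, so the change should be uphill overall. The forecaster pictured a transition state near the middle of the path. It inferred a figure for the barrier from the moderate heating that this ring type should need.

Now we turn to the calculation. What follows is electronic energy at B3LYP-D3(BJ)/def2-SVP in the gas phase wherever nothing else is named, with each barrier counted from the minimum at the reactant end of the path. Bond orders are Wiberg bond orders in the IAO basis. We put our fingers on C5-O3 and S7-C6: at 1% of the stretch of the path in which the bonds change the electronic energy at B3LYP-D3(BJ)/def2-SVP in the gas phase is 6.0 kcal/mol above the minimum at the reactant end of the path, with C5-O3 at 1.45 Å (bond order 0.96), S7-C6 at 1.84 Å (0.98).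

Where does the transition state lie? The transition state comes at 48% of the stretch of the path in which the bonds change. How high is the climb? The saddle point stands at a barrier of 33.7 kcal/mol in electronic energy above the minimum at the reactant end of the path at B3LYP-D3(BJ)/def2-SVP in the gas phase. Beside it we write a barrier of 41.4 kcal/mol in electronic energy above the minimum at the reactant end of the path at ωB97M-V/def2-TZVP//B3LYP-D3(BJ)/def2-SVP in the gas phase. On the height, the blind forecast of 32.0 kcal/mol for the barrier in electronic energy above the minimum at the reactant end of the path at B3LYP-D3(BJ)/def2-SVP in the gas phase lies 1.7 kcal/mol under the calculated value and counts as a hit.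

Do the two bonds change together or one after the other? C5-O3 is half changed at 32% of the stretch of the path in which the bonds change, and S7-C6 is half changed at 48% of that stretch. The blind forecast that S7-C6 would change before C5-O3 along the path does not hold: along the path S7-C6 lags behind C5-O3. As for the place of the saddle point, the forecast that the transition state would be central does not hold: judged by how far the bond changes have come, the transition state is late. For the shape of the whole path, the forecast that the path would run in one stage holds: the path has a single stage.

We return to C5-O3 and S7-C6 once more: at 49% of the stretch of the path in which the bonds change the electronic energy at B3LYP-D3(BJ)/def2-SVP in the gas phase is 33.6 kcal/mol above the minimum at the reactant end of the path, with C5-O3 at 2.06 Å (bond order 0.25), S7-C6 at 2.21 Å (0.51). At 49% of that stretch the path is not yet at its end: the energy there lies 25.2 kcal/mol above the minimum at the product end of the path. The calculation gives a reaction energy of 8.4 kcal/mol in electronic energy between the minima at the two ends of the path at B3LYP-D3(BJ)/def2-SVP in the gas phase. This step's reaction energy is better taken from ωB97M-V/def2-TZVP, which on the same geometries gives +17.4 kcal/mol.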